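`[CH:5]#[N+:7][NH-:1].C[C:3]([N+](=O)[O-])=[CH2:2]`

Do C5-C2 and N1-C3 have to be made, and does anything have to be broken? Read the step from left to right: `[CH:5]#[N+:7][NH-:1].C[C:3]([N+](=O)[O-])=[CH2:2]>>C[C@@:3]1([N+](=O)[O-])[NH:1][N:7]=[CH:5][CH2:2]1`. The step drawn here, read from left to right, is a 1,3-dipolar cycloaddition of a nitrile imine to an alkene.

On the left you have the nitrile imine `[CH:5]#[N+:7][NH-:1]`: C5 carries one hydrogen and a triple bond to N7, which bears the positive charge, and N1 carries one hydrogen and the negative charge. Its partner is the nitroalkene `[CH2:2]=[C:3](C)[N+](=O)[O-]`, where C3 holds a methyl group and a nitro group and is double-bonded to the methylene end C2. On the right you have one molecule, `C[C@:3]1([N+](=O)[O-])[CH2:2][CH:5]=[N:7][NH:1]1`, with a ring of five atoms. What is new? Two bonds form, C5-C2 and N1-C3. What is gone? No atom leaves its partner. C2-C3 drops to a single bond, C5-N7 is a double bond in the product, and the charges on N7 and N1 are gone. C3 now holds the methyl group, the nitro group, N1 and C2, and its configuration is drawn as one defined arrangement.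

Both levels are run on one set of geometries, from B3LYP-D3(BJ)/def2-SVP; electronic energies in the gas phase are used throughout; by reaction energy is meant the difference between the separate, relaxed molecules of the two sides. At M06-2X/def2-TZVP this step's reaction energy is -70.0 kcal/mol; at ωB97M-V/def2-TZVP it is -73.6 kcal/mol: the reaction energy shifts by -3.6 kcal/mol. Over 323 counted steps of this class, the median shift is -3.4 kcal/mol and eight of ten fall between -4.1 kcal/mol and -2.9 kcal/mol; this step, one of those counted, lies inside that span. On a further step of the class, the class's rule gives that step's reaction energy at ωB97M-V/def2-TZVP as the one at M06-2X/def2-TZVP less 3.4 kcal/mol, give or take 0.7 kcal/mol, that span's farthest reach from its median; what the margin covers is the shift's spread among the counted steps, not the error of either level. On this step: -70.0 kcal/mol less 3.4 kcal/mol gives -73.4 kcal/mol, against -73.6 kcal/mol at ωB97M-V/def2-TZVP, a gap of 0.2 kcal/mol, inside the margin.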